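`C[C:1]#[N+:6][CH2-:4].C[C:8]#[C:5]c1cccc([N+](=O)[O-])c1>>C[C:1]1=[N:6][CH2:4][C:5](c2cccc([N+](=O)[O-])c2)=[C:8]1C`

`[CH:1]#[N+:6][CH2-:4].C[C:8]#[C:5]c1cccc([N+](=O)[O-])c1>>C[C:8]1=[C:5](c2cccc([N+](=O)[O-])c2)[CH2:4][N:6]=[CH:1]1`

Each of the two reactions drawn here, read from left to right, is a 1,3-dipolar cycloaddition of a nitrile ylide to an alkyne.

The alkyne is the same in both reactions: a methyl group on C8, and on C5 a phenyl ring with a nitro group meta to the triple bond. The ylide has the same three-atom chain in both, C1, N6 and C4. C1 is triple-bonded to N6, N6 carries the formal positive charge, and C4 is a methylene end with the formal negative charge. In both reactions two bonds form, C1-C8 and C4-C5, and no bond breaks. The two ends of the ylide chain close onto the two alkyne carbons in the same step. C8-C5, a triple bond in the alkyne, is a double bond in the product, and the carbon-nitrogen triple bond of the ylide also stands as a double bond in the product. What differs is the group on C1. In the methyl member C1 carries a methyl group, and in the hydrogen member it carries a hydrogen. C1 is itself a reacting atom, one end of the new bond C1-C8. Each product is a neutral five-membered ring of C1, N6, C4, C5 and C8, with C4 as a ring methylene, and it keeps the nitrophenyl ring on C5 and the methyl group on C8.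

The barriers are told in electronic energy, in the gas phase; both levels are asked on one set of geometries, optimised at B3LYP-D3(BJ)/def2-SVP; both members' barriers are counted from the separated molecules; a gap is called only where it is larger than 1.0 kcal/mol.

At B3LYP-D3(BJ)/def2-SVP one finds a barrier of 5.0 kcal/mol for the methyl member and of 6.9 kcal/mol for the hydrogen member; the methyl member's is the lower by 1.9 kcal/mol.

The methyl member comes to a barrier of 8.5 kcal/mol at ωB97M-V/def2-TZVP, the hydrogen member to one of 9.7 kcal/mol; the gap is 1.2 kcal/mol, and the lower barrier is the methyl member's.

Set against B3LYP-D3(BJ)/def2-SVP, ωB97M-V/def2-TZVP moves the methyl member's barrier by +3.5 kcal/mol and the hydrogen member's by +2.8 kcal/mol; the gap between the two, counted as the hydrogen member's barrier less the methyl member's, changes from +1.9 kcal/mol to +1.2 kcal/mol, by 0.7 kcal/mol.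

Over 136 counted pairs, made of 153 reactions of this class, the median size of a barrier's move is 2.8 kcal/mol, that of a gap's move 0.5 kcal/mol; 0.7 kcal/mol or less holds for eight of ten gaps; 99 of the pairs have a gap that is called at B3LYP-D3(BJ)/def2-SVP: at ωB97M-V/def2-TZVP the order is kept in 71 of these, turned round in none and too close to call in 28; this pair is one of those counted.

If a further pair of this class is in question, what the gap is at B3LYP-D3(BJ)/def2-SVP serves as the estimate at ωB97M-V/def2-TZVP, and 0.7 kcal/mol is what eight of ten keep within; the barriers themselves move at least twice as far: 2.8 kcal/mol in the median against 0.5 kcal/mol; none of these numbers says how accurate either level is.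

This pair's gap moves by 0.7 kcal/mol, within the 0.7 kcal/mol that eight of ten keep; the order of the two holds, with the methyl member the lower at B3LYP-D3(BJ)/def2-SVP as at ωB97M-V/def2-TZVP.

How often such an estimate holds was counted on some computed cases of the class; for further cases it may hold less often.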